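The bonds to make and break can be read off the drawing: `[N-:3]=[N+:2]=[O:4].CN(C)C(=O)[CH:6]=[CH2:5]>>CN(C)C(=O)[C@H:6]1[O:4][N:2]=[N:3][CH2:5]1`. As drawn, from left to right, this step is a 1,3-dipolar cycloaddition of nitrous oxide to an alkene. Two bonds form, O4-C6 and N3-C5. No bond breaks outright as drawn, and every atom of both partners stays in the product. O4-N2 drops to a single bond, and C6-C5 drops to a single bond. Nitrous oxide is a chain of three atoms with N2 in the middle, carrying the formal positive charge. N3 is the end carrying the formal negative charge, and O4 is the other end, with no formal charge. The alkene is an acrylamide: C5 is a methylene end, and C6 bears one hydrogen and the carbonyl carbon of a dimethylamide group. The oxygen end of nitrous oxide joins the amide-bearing carbon C6, and its nitrogen end joins the methylene carbon C5. The product is a five-membered ring running C6, O4, N2, N3, C5, with no formal charges on N2 or N3. C6 keeps the dimethylamide group and is drawn with one configuration. At the saddle point the reacting atoms form a ring of five atoms, and the arrangement is s-cis: the carbonyl oxygen is on the same side of its bond to C6 as the double bond C6-C5. The geometries are those optimised in the gas phase, and a solvent model enters by single-point energies on them; barriers are heights above the separated molecules; the level is B3LYP-D3(BJ)/def2-SVP throughout, and the kind of energy is electronic. For this step a barrier of 22.3 kcal/mol in a conductor-like polarizable continuum model of acetonitrile stands beside one of 20.5 kcal/mol in the SMD (solvation model based on density) continuum model of acetonitrile; that makes a shift of -1.8 kcal/mol. In the class as counted, 284 steps, a median shift of -1.5 kcal/mol is found, and a span of -1.9 kcal/mol to -1.2 kcal/mol for eight of ten; this step belongs to those counted and lies within that span. Where a further step of this class comes in, the estimate of the barrier in the SMD model of acetonitrile is the value in the conductor-like model of acetonitrile less 1.5 kcal/mol, in most cases within 0.4 kcal/mol, the farthest that the span runs from its median; the margin takes up the spread of the shift: how near a continuum model comes to a real solvent is another matter. Carried out on this step, the rule gives 22.3 kcal/mol less 1.5 kcal/mol, that is 20.8 kcal/mol, and the calculation in the SMD model of acetonitrile has 20.5 kcal/mol; the two lie 0.3 kcal/mol apart, inside the margin; had nothing been taken off, 1.8 kcal/mol would lie between the two.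

How often such an estimate holds was counted on some computed cases of the class; for further cases it may hold less often.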